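`COC(=O)[CH:7]=[N+:6]=[N-:2].C/[N:5]=[CH:9]/CCC#N`

The question: what has to happen at C7-C9, N2-N5, C7-N6 and C9-N5 in `COC(=O)[CH:7]=[N+:6]=[N-:2].C/[N:5]=[CH:9]/CCC#N>>COC(=O)[C@H:7]1[N:6]=[N:2][N:5](C)[C@H:9]1CCC#N`, and what barrier does the calculation assign to that step? As drawn, from left to right, this step is a 1,3-dipolar cycloaddition of a diazo compound to an imine.

Two bonds have to be made, C7-C9 and N2-N5, and neither exists in the reactants. Nothing is broken outright: C7-N6 drops to a single bond, and C9-N5 drops to a single bond. N6-N2 is drawn double on both sides of the arrow.

The diazo compound is methyl diazoacetate, `COC(=O)[CH:7]=[N+:6]=[N-:2]`. Its three reacting atoms run C7, N6, N2. C7 carries one hydrogen and the methyl ester group and is doubly bonded to N6. N6, the middle atom, bears the formal positive charge, and N2, the terminal atom, bears the formal negative charge and has no other substituent. The imine, `C/[N:5]=[CH:9]/CCC#N`, offers the other two reacting atoms. N5 carries a methyl group and is doubly bonded to C9. C9 carries one hydrogen and a chain of two methylene groups that ends in a cyano group. The ester group and the cyano group stand outside the bonds that change.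

The product, `COC(=O)[C@H:7]1[N:6]=[N:2][N:5](C)[C@H:9]1CCC#N`, has a new five-membered ring, closed by C7-C9 and N2-N5, with the ring atoms in the order C7, N6, N2, N5, C9. The formal charges on N6 and N2 are gone. C7 and C9 are now saturated ring carbons, each keeping its hydrogen and its substituent, and both are drawn as stereocentres. N5 is now a ring nitrogen bonded to N2, C9 and its methyl group.

B3LYP-D3(BJ)/def2-SVP for energies, geometries and harmonic frequencies alike, ideal gases at 298.15 K and 1 atm each; in this class two molecules meet at the saddle point, and barriers count from the separated molecules. A Gibbs free energy of activation adds to the electronic barrier the changes in zero-point energy, thermal enthalpy and, times minus the temperature, entropy. A correction of +14.4 kcal/mol leads from 19.6 kcal/mol in electronic energy to 34.0 kcal/mol in free energy. Two molecules become one unit at the saddle point, so free motion turns into vibration: the entropy term alone comes to +13.6 kcal/mol. 54 reactions counted for the class: a median correction of +14.7 kcal/mol, four in five between +13.8 kcal/mol and +15.8 kcal/mol; here it lies inside that range. What to try on a further reaction of the class: add 14.7 kcal/mol, allow a margin of 1.1 kcal/mol; at least four cases in five stayed inside that. For this reaction the sum is 34.3 kcal/mol, the computed barrier 34.0 kcal/mol: a gap of 0.3 kcal/mol, inside the margin.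

How often such an estimate holds was counted on some computed cases of the class; for further cases it may hold less often.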